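Let us start with what you can read off the drawing of `[H]/N=C\[N+:2](C)([O-:4])[CH:3](C)C`. N2 carries a formal positive charge and four substituents: a methyl group, the carbon of the imine unit, the oxide oxygen O4 with its formal negative charge, and C3. What is C3? It is the central carbon of an isopropyl group, so it holds two methyl groups and one hydrogen. O4 and C3 are both attached to N2, and they are neighbours through that one atom.

Now look at the product, `[H]/N=C\[N:2](C)[O:4][CH:3](C)C`. What has changed? C3-N2 breaks and C3-O4 forms. The isopropyl group has moved from nitrogen to oxygen, the link between N2 and O4 is still drawn, and both formal charges are gone. The imine unit and the methyl group on N2 are drawn as they were.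

How high is the saddle point for this shift, and how does the number depend on the level at which you ask? Before any energy, the convention: energies are given in electronic energy at B3LYP-D3(BJ)/def2-SVP in the gas phase, unless something else is named, and a barrier is counted from the minimum at the reactant end of the path. The saddle point and the minima on both sides were optimised at that level, and every other level is a single point on those structures.

At the geometry's own level the calculation finds a barrier of 47.8 kcal/mol in electronic energy above the minimum at the reactant end of the path at B3LYP-D3(BJ)/def2-SVP in the gas phase. The product end of the path comes with a -28.3 kcal/mol reaction energy in electronic energy between the minima at the two ends of the path at B3LYP-D3(BJ)/def2-SVP in the gas phase.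

What does the dispersion term contribute? Leaving it out, you get a barrier of 46.5 kcal/mol in electronic energy above the minimum at the reactant end of the path at B3LYP/def2-SVP//B3LYP-D3(BJ)/def2-SVP in the gas phase. Put as a shift, at B3LYP-D3(BJ)/def2-SVP, in electronic energy, the D3(BJ) dispersion term raises the barrier, counted from the minimum at the reactant end of the path, by 1.3 kcal/mol.

Next, the two levels with the other basis set. One of them yields a barrier of 54.3 kcal/mol in electronic energy above the minimum at the reactant end of the path at M06-2X/def2-TZVP//B3LYP-D3(BJ)/def2-SVP in the gas phase. Against the starting level, going from B3LYP-D3(BJ)/def2-SVP to M06-2X/def2-TZVP//B3LYP-D3(BJ)/def2-SVP, in electronic energy in the gas phase, raises the barrier, counted from the minimum at the reactant end of the path, by 6.5 kcal/mol. Its value for the whole step is a -23.7 kcal/mol reaction energy in electronic energy between the minima at the two ends of the path at M06-2X/def2-TZVP//B3LYP-D3(BJ)/def2-SVP in the gas phase.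

And the remaining level? Here the computed figure is a barrier of 51.6 kcal/mol in electronic energy above the minimum at the reactant end of the path at ωB97M-V/def2-TZVP//B3LYP-D3(BJ)/def2-SVP in the gas phase. For the step as a whole you have a -23.9 kcal/mol reaction energy in electronic energy between the minima at the two ends of the path at ωB97M-V/def2-TZVP//B3LYP-D3(BJ)/def2-SVP in the gas phase. As for the shift, going from B3LYP-D3(BJ)/def2-SVP to ωB97M-V/def2-TZVP//B3LYP-D3(BJ)/def2-SVP, in electronic energy in the gas phase, raises the barrier, counted from the minimum at the reactant end of the path, by 3.8 kcal/mol.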